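`O=[C:8]1[O:6][CH2:9][CH:3]=[CH:7][C@H:2]1c1ccccn1`

Look at what has to happen to the bonds. Two bonds break, C2-C8 and C9-O6. C2-C7 rises to a double bond, C3-C9 rises to a double bond, and O6-C8 rises to a double bond. C7-C3 drops to a single bond. In `O=[C:8]1[O:6][CH2:9][CH:3]=[CH:7][C@H:2]1c1ccccn1` the atoms C2, C7, C3, C9, O6 and C8 make up a six-membered ring, and the pyridine ring stands on C2. Open that ring at those two bonds and you have `O=C=O` and the diene `C=C/C=C\c1ccccn1`.

The saddle point of this step and the minima on both sides were optimised at B3LYP-D3(BJ)/def2-SVP. Every other level you meet today is a single point on those geometries. How high is the barrier there? What do the other levels give for it? And what do they give for the reaction energy?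

One convention comes before any energy: the level is B3LYP-D3(BJ)/def2-SVP in the gas phase and the energies are given in electronic energy, unless something else is named; a barrier is counted from the reactant at its lowest located minimum. What does it cost to reach the saddle point? You pay a 40.4 kcal/mol barrier in electronic energy above the reactant at its lowest located minimum at B3LYP-D3(BJ)/def2-SVP in the gas phase.

Now the other levels, one functional after another. Stay on the same basis set and you meet a 41.5 kcal/mol barrier in electronic energy above the reactant at its lowest located minimum at B3LYP/def2-SVP//B3LYP-D3(BJ)/def2-SVP in the gas phase. A second functional on that basis set brings a 45.8 kcal/mol barrier in electronic energy above the reactant at its lowest located minimum at PBE0-D3(BJ)/def2-SVP//B3LYP-D3(BJ)/def2-SVP in the gas phase. Keep that functional, change the basis set, and you read a 44.3 kcal/mol barrier in electronic energy above the reactant at its lowest located minimum at PBE0-D3(BJ)/def2-TZVP//B3LYP-D3(BJ)/def2-SVP in the gas phase. A third functional on this second basis set yields a 46.4 kcal/mol barrier in electronic energy above the reactant at its lowest located minimum at ωB97X-D/def2-TZVP//B3LYP-D3(BJ)/def2-SVP in the gas phase.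

What about the two ends of the step, the ring on one side and the two molecules on the other? Take the same order. You begin with a reaction energy in electronic energy between the separate, relaxed molecules of the two sides at B3LYP-D3(BJ)/def2-SVP in the gas phase that comes to -3.0 kcal/mol. Beside it stands a reaction energy in electronic energy between the separate, relaxed molecules of the two sides at B3LYP/def2-SVP//B3LYP-D3(BJ)/def2-SVP in the gas phase that comes to -9.0 kcal/mol. The second functional gives you a reaction energy in electronic energy between the separate, relaxed molecules of the two sides at PBE0-D3(BJ)/def2-SVP//B3LYP-D3(BJ)/def2-SVP in the gas phase that comes to 4.0 kcal/mol. With the second basis set you have a reaction energy in electronic energy between the separate, relaxed molecules of the two sides at PBE0-D3(BJ)/def2-TZVP//B3LYP-D3(BJ)/def2-SVP in the gas phase that comes to -0.4 kcal/mol. The third functional closes the list with a reaction energy in electronic energy between the separate, relaxed molecules of the two sides at ωB97X-D/def2-TZVP//B3LYP-D3(BJ)/def2-SVP in the gas phase that comes to -3.6 kcal/mol.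

Back to the saddle point, then: how far does each barrier lie from the one you started with? Walk through the levels once more. For the neighbour on the same basis set, going from B3LYP-D3(BJ)/def2-SVP to B3LYP/def2-SVP//B3LYP-D3(BJ)/def2-SVP, in electronic energy in the gas phase, raises the barrier, counted from the reactant at its lowest located minimum, by 1.1 kcal/mol. For the second functional, going from B3LYP-D3(BJ)/def2-SVP to PBE0-D3(BJ)/def2-SVP//B3LYP-D3(BJ)/def2-SVP, in electronic energy in the gas phase, raises the barrier, counted from the reactant at its lowest located minimum, by 5.4 kcal/mol. With the second basis set, going from B3LYP-D3(BJ)/def2-SVP to PBE0-D3(BJ)/def2-TZVP//B3LYP-D3(BJ)/def2-SVP, in electronic energy in the gas phase, raises the barrier, counted from the reactant at its lowest located minimum, by 3.9 kcal/mol. And for the third functional, going from B3LYP-D3(BJ)/def2-SVP to ωB97X-D/def2-TZVP//B3LYP-D3(BJ)/def2-SVP, in electronic energy in the gas phase, raises the barrier, counted from the reactant at its lowest located minimum, by 6.1 kcal/mol.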